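`C[N+:1](=[CH2:10])[C-:7](CC#N)[CH:8]=[C:3](C)[CH3:9]>>C[N:1]([CH3:10])/[C:7](CC#N)=[CH:8]\[C:3](C)=[CH2:9]`

`CC[C-:7]([N+:1](C)=[CH2:10])[CH:8]=[C:3](C)[CH3:9]>>CC/[C:7]([N:1](C)[CH3:10])=[CH:8]/[C:3](C)=[CH2:9]`

Each of the two reactions drawn here, read from left to right, is a [1,6] shift of hydrogen from a methyl group, cis to the dipole on the far carbon of the vinyl group, to the methylene end of a vinyl azomethine ylide, giving an N-methyl-1-aminodiene.

The single change between the two structures lies on C7, which carries a cyanomethyl group in the cyanomethyl member and an ethyl group in the ethyl member. Each reactant has a formal positive charge on N1 and a formal negative charge on C7. N1 bears a methyl group, is joined to C7 and holds a double bond to the methylene carbon C10. C7 is also bonded to C8, and a double bond links C8 to C3. C3 bears a methyl group and the second methyl carbon, C9, which holds the hydrogen H9. In both members the drawing has the same changes: the bond H9-C10 forms and the bond H9-C9 breaks. C9-C3 rises to a double bond and C8-C7 rises to a double bond; C3-C8 drops to a single bond and N1-C10 drops to a single bond. C7 holds neither of the two bonds to H9: N1 stands between it and C10, and C8 and C3 stand between it and C9. Each product is a neutral diene running C7, C8, C3, C9, with a dimethylamino nitrogen on C7, where C10 has become a methyl group on N1.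

Each structure is optimised at B3LYP-D3(BJ)/def2-SVP, and the harmonic frequencies are computed on it at the same level; for either member a barrier is the height above the reactant at its lowest located minimum; the barriers are given at B3LYP-D3(BJ)/def2-SVP, in the gas phase, all of them; no lower barrier is named where the two lie within 1.0 kcal/mol; to get the zero-point-corrected energy, the harmonic vibrations' zero-point energy is added to the electronic energy.

For the cyanomethyl member the barrier in electronic energy is 7.2 kcal/mol, for the ethyl member it is 5.7 kcal/mol: the two lie 1.5 kcal/mol apart, and the ethyl member has the lower barrier.

The cyanomethyl member comes to a barrier of 5.0 kcal/mol in the zero-point-corrected energy, the ethyl member to one of 3.5 kcal/mol; the gap is 1.5 kcal/mol, and the lower barrier is the ethyl member's.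

From electronic energy to the zero-point-corrected energy the cyanomethyl member's barrier moves by -2.2 kcal/mol and the ethyl member's by -2.2 kcal/mol: taken as the ethyl member's barrier less the cyanomethyl member's, the gap is -1.5 kcal/mol before the change and after, the same to the tenth.

Across 80 counted pairs of 81 reactions in this class, barriers move by 1.5 kcal/mol in the median, gaps by 0.2 kcal/mol, each taken without its sign; in eight of ten pairs the gap moves by 0.4 kcal/mol at most; the order that is called in electronic energy, in 42 pairs, stands in the zero-point-corrected energy in 34, is turned round in none and is too close to call in 8; this pair is among those counted.

When a further pair of the class is taken up, take the gap in electronic energy as the estimate of the gap in the zero-point-corrected energy, usually to within 0.4 kcal/mol; the barriers themselves move at least twice as far: 1.5 kcal/mol in the median against 0.2 kcal/mol; the 0.4 kcal/mol comes from the spread of the gaps' moves and says nothing of the error of the harmonic treatment.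

Worked on this pair: a move of 0.0 kcal/mol, within the allowance of 0.4 kcal/mol; the pair's order holds: the ethyl member has the lower barrier in electronic energy and in the zero-point-corrected energy.

How often such an estimate holds was counted on some computed cases of the class; for further cases it may hold less often.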